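`C[B:6](C)[O:3][CH:7]=[CH2:4].C[C@@H](Cl)[CH:9]=[O:5]`

The ring of six atoms to watch runs B6, O3, C7, C4, C9, O5 and back to B6, and the step as drawn is `C[B:6](C)[O:3][CH:7]=[CH2:4].C[C@@H](Cl)[CH:9]=[O:5]>>C[C@@H](Cl)[C@@H:9]([CH2:4][CH:7]=[O:3])[O:5][B:6](C)C`. The step drawn here, read from left to right, is an aldol addition of a boron enolate to an aldehyde over a ring of six in which boron passes from the enolate's oxygen to the aldehyde's. On the left stand two molecules. The boron enolate `[CH2:4]=[CH:7][O:3][B:6](C)C` has two methyl groups on B6, and B6 is tied through O3 to C7, whose double bond goes to the methylene end C4. The aldehyde `C[C@@H](Cl)[CH:9]=[O:5]` has its carbonyl carbon C9 double-bonded to O5, and the carbon next to C9 is a stereocentre bearing a chlorine and a methyl group. On the right stands one molecule, `C[B:6](C)[O:5][C@H:9]([CH2:4][CH:7]=[O:3])[C@@H](C)Cl`. Two bonds are new there. C4-C9 forms between the methylene end of the enolate and the carbonyl carbon of the aldehyde. B6-O5 forms between boron and the aldehyde's oxygen. One bond is gone: O3-B6 breaks. C7-O3 rises to a double bond, and C7 is now the carbon of an aldehyde group. C4-C7 drops to a single bond, and C4 is now a methylene group between C7 and C9. O5-C9 drops to a single bond. C9 is drawn on the product side as a stereocentre of its own, next to the one with the chlorine. Each reaction energy is the difference between the separate, relaxed molecules of the two sides: what the product side has, less what the reactant side has; throughout this class two molecules become one; geometries, harmonic frequencies and energies are all computed at B3LYP-D3(BJ)/def2-SVP in the gas phase; the free energies refer to 298.15 K and to ideal gases at 1 atm each; by the entropy term is meant minus the temperature times the step's change of entropy: plus where entropy falls, minus where it rises. For this step the calculation gives a reaction energy of -30.9 kcal/mol in electronic energy and of -14.3 kcal/mol in free energy: its correction is +16.6 kcal/mol. By itself the entropy term is +13.8 kcal/mol: of two molecules' translation and rotation only one molecule's is left in the product; zero-point energy and thermal enthalpy account for the other +2.8 kcal/mol of the correction. Class aside, over 30,148 computed steps in which two molecules become one, none larger than 28 non-hydrogen atoms, the corrections centre on a median of +18.1 kcal/mol, with four in five between +16.0 kcal/mol and +19.8 kcal/mol; so the rule by the count of molecules reads, for a step of no known class: its electronic reaction energy plus 18.1 kcal/mol, with 2.1 kcal/mol as the margin. That margin comes from the classes counted, most of them cycloadditions, and does not hold for every class: many steps that join two molecules add only about 15 kcal/mol. In this class by itself 70 steps are counted: a median correction of +16.3 kcal/mol, with four in five from +15.0 kcal/mol to +16.9 kcal/mol; this step's own correction lies inside that range. For a further step of the class: add 16.3 kcal/mol to its electronic reaction energy to obtain the one in free energy; margin 1.3 kcal/mol (how far that range reaches from its median: at least four in five of the counted steps stay within that margin); such a margin covers the correction alone and says nothing of how accurate either reaction energy is. For this step the count of molecules alone leads to -12.8 kcal/mol, the calculation to -14.3 kcal/mol: a gap of 1.5 kcal/mol, inside the count's margin of 2.1 kcal/mol. The class's rule yields -30.9 kcal/mol plus 16.3 kcal/mol, that is -14.6 kcal/mol, and leaves 0.3 kcal/mol to the computed -14.3 kcal/mol: inside the class's margin of 1.3 kcal/mol; on this step the class's rule is the closer of the two.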